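Notes to self, groups first. In the sulfine `N#CC[C:2](CC#N)=[S+:9][O-:8]`, C2 carries two cyanomethyl groups, each a methylene with a cyano group on it, and a double bond to S9. S9 carries the formal plus charge and O8, and O8 carries the formal minus charge and nothing else. In the alkyne `C[C:7]#[C:3]c1ncco1`, C7 and C3 share the triple bond: C7 carries a methyl group, and C3 carries an oxazole ring, attached through the ring carbon between its nitrogen and its oxygen. The whole step as drawn: `N#CC[C:2](CC#N)=[S+:9][O-:8].C[C:7]#[C:3]c1ncco1>>C[C:7]1=[C:3](c2ncco2)[O:8][S:9][C:2]1(CC#N)CC#N`.

The step drawn here, read from left to right, is a 1,3-dipolar cycloaddition of a sulfine (a thiocarbonyl oxide) to an alkyne.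

The sulfine brings C2, S9 and O8 into the step, the alkyne brings C7 and C3. Two bonds form: C2-C7 joins the sulfine carbon to the alkyne carbon with the methyl group, and O8-C3 joins the oxygen to the alkyne carbon with the oxazole ring. C2-S9 drops to a single bond, and C7-C3 drops to a double bond. At the saddle point the reacting atoms form a ring of five atoms. New in the product `C[C:7]1=[C:3](c2ncco2)[O:8][S:9][C:2]1(CC#N)CC#N` is a ring closed by those two bonds: C2 now bears both cyanomethyl groups on a saturated ring carbon, C3 bears O8 beside the oxazole ring, and the formal charges on S9 and O8 are gone.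

Electronic energies in the gas phase, barriers from the complex of the two partners; both levels on geometries from B3LYP-D3(BJ)/def2-SVP. This step's barrier reads 26.2 kcal/mol at B3LYP-D3(BJ)/def2-SVP and 29.5 kcal/mol at B3LYP-D3(BJ)/def2-TZVP, a move by +3.3 kcal/mol. Its class, 50 steps computed alike, has a median of +4.8 kcal/mol for that change, with eight of ten from +3.8 kcal/mol to +5.7 kcal/mol: this step lies under the lower end of that span. The barrier at B3LYP-D3(BJ)/def2-TZVP of a next step computed alike is estimated by its barrier at B3LYP-D3(BJ)/def2-SVP with the class's median added, give or take 1.0 kcal/mol: of the steps counted, eight of ten or more bear that out. With nothing added this step's barriers at B3LYP-D3(BJ)/def2-SVP and at B3LYP-D3(BJ)/def2-TZVP lie 3.3 kcal/mol apart; adding the median gives 31.0 kcal/mol and leaves 1.5 kcal/mol: outside the allowance. This step is one of the 50 steps counted.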